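A: Take the step as drawn, `C/[N:5]=[CH:6]/[C:7](F)=[CH:9]\[O:8][C:2](C)=O>>C[N:5](/[CH:6]=[C:7](/F)[CH:9]=[O:8])[C:2](C)=O`. The forecaster thought of an attack by the lone pair on N5 at the acetyl carbon C2, with the bond from C2 to O8 stretching in the same motion.

B: What is the step, strictly speaking?

A: As drawn, from left to right, this step is a 1,5-shift of an acyl group from oxygen to nitrogen.

B: What did the forecaster make of the chain that links N5 to O8?

A: The forecaster judged that the chain would already hold the reacting atoms in place for the shift. Getting them there should cost little.

B: And the driving force?

A: The forecaster reasoned that an ester and an imine would be traded for an amide and a conjugated aldehyde. It concluded that the product should lie well below the reactant. A strongly exothermic step should put the transition state on the reactant side, with the forming bond still long and the breaking bond only moderately stretched.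

B: Does the fluorine on C7 come into it?

A: The forecaster argued that the fluorine would pull electron density out of the chain. That should dampen the nucleophilicity of N5 and push the barrier up somewhat.

B: How did the forecaster weigh all of this?

A: The forecaster weighed a modestly nucleophilic nitrogen against the preorganised chain, with no solvent to stabilise charge separation. It expected one definite value for the barrier, one length each for N5-C2 and O8-C2, and an early transition state.

B: Start with the bond that breaks. What happens to O8-C2?

A: The path opens with O8-C2 measuring 1.38 Å at the reactant end of the path, and the saddle point has O8-C2 measuring 1.60 Å at the transition state. The forecast of 1.78 Å for O8-C2 is 0.18 Å longer than the calculated value.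

B: And the bond that forms?

A: The optimised saddle point has N5-C2 measuring 1.82 Å. The forecast of 1.98 Å for N5-C2 is 0.16 Å longer than the calculated value. The path closes with N5-C2 measuring 1.41 Å at the product end of the path.

B: Now the energy. How high is the climb?

A: Barriers are counted from the reactant at its lowest located minimum; unless something else is named they are given in electronic energy, in the gas phase, at ωB97M-V/def2-TZVP//B3LYP-D3(BJ)/def2-SVP. Across the levels, the barrier in electronic energy above the reactant at its lowest located minimum in the gas phase, always with the saddle point and the minima on both sides as optimised at B3LYP-D3(BJ)/def2-SVP, comes to 14.0 kcal/mol at B3LYP-D3(BJ)/def2-SVP, 18.4 kcal/mol at B3LYP/6-31G(d), 16.6 kcal/mol at M06-2X/6-311+G(d,p), 15.6 kcal/mol at ωB97X-D/6-311+G(d,p) and 16.9 kcal/mol at ωB97M-V/def2-TZVP. The blind forecast of 30.0 kcal/mol for the barrier in electronic energy above the reactant at its lowest located minimum at ωB97M-V/def2-TZVP//B3LYP-D3(BJ)/def2-SVP in the gas phase lies 13.1 kcal/mol over the calculated value.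

B: And between the two ends of the step?

A: Between reactant and product the calculation has a reaction energy in electronic energy between the separate, relaxed molecules of the two sides at ωB97M-V/def2-TZVP//B3LYP-D3(BJ)/def2-SVP in the gas phase that comes to -5.8 kcal/mol.

B: What does a continuum medium do to the barrier?

A: Going from the gas phase to the SMD (solvation model based on density) continuum model of acetonitrile at B3LYP-D3(BJ)/def2-SVP, in electronic energy, lowers the barrier, counted from the reactant at its lowest located minimum, by 1.9 kcal/mol. Next, going from the gas phase to the SMD (solvation model based on density) continuum model of toluene at B3LYP-D3(BJ)/def2-SVP, in electronic energy, lowers the barrier, counted from the reactant at its lowest located minimum, by 1.6 kcal/mol.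

B: Back to the saddle point. What do the bonds look like there?

A: Charges are IAO charges and bond orders are Wiberg bond orders in the IAO basis, at B3LYP-D3(BJ)/def2-SVP. The two bonds on C2 show an N5-C2 bond order of 0.48 at the transition state and an O8-C2 bond order of 0.62. Along the chain stand an N5-C6 bond order of 1.63 and a C6-C7 bond order of 1.22. Next come a C7-C9 bond order of 1.50 and a C9-O8 bond order of 1.27.

B: And the charges on the atoms that carry the shift?

A: The calculation has a charge of -0.26 e on N5 at the reactant end of the path, and the saddle point has a charge of -0.17 e on N5 at the transition state. For O8 the pair is a charge of -0.32 e on O8 at the reactant end of the path and a charge of -0.36 e on O8 at the transition state. For the acetyl carbon the pair is a charge of 0.54 e on C2 at the reactant end of the path and a charge of 0.51 e on C2 at the transition state.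

B: How far has each of the two main bonds come?

A: N5-C2 has made 44% of its change in bond order. Beside it, O8-C2 has made 36% of its change in bond order. The two forming and breaking bonds have made 40% of their change in bond order on average. The step runs with a synchronicity of 0.90 at the transition state. Along the path the bonds change in one stage.

B: Where on the path does the saddle point sit, then?

A: The blind forecast that the transition state would be early does not hold: the saddle point is central.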